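Let us begin with what the forecaster could see, and what not. It saw the two drawn structures, `C/[CH:8]=[CH:7]/[C:5](=O)[CH:9]=O` and `C[C@H:8]([CH:9]=O)[CH:7]=[C:5]=O`, the list of bonds that change, and the level and the medium of the calculation. It saw no number at all.

What do you read off the drawings yourself? In the reactant the formyl carbon C9 is bonded to the ketone carbon C5, and C5 is bonded to C7, which is double bonded to C8. C8 carries a methyl group. In the product C9 is bonded to C8. So C9-C8 forms and C5-C9 breaks. C5-C7 rises to a double bond, and C7-C8 drops to a single bond. Count the reacting atoms, C9, C5, C7 and C8, and you have a ring of four atoms at the transition state.

How did the forecaster get from there to its guesses? The forecaster pictured the formyl carbon bridging its old and its new partner in a cramped four-membered arrangement. It reasoned that both the breaking and the forming bond would be long and partial there. It expected the new bond to be the more stretched of the two. The forecaster thought that the carbonyl group on the migrating carbon should ease the shift compared with an alkyl group. The forecaster argued that the methyl group might help a little as well. It reasoned that neither effect could make such a shift cheap with no catalyst at hand, so the barrier should be high. The forecaster concluded that the transition state would be central.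

Now to the calculation, geometry before energy. The saddle point shows 2.09 Å for C9-C8 and 2.00 Å for C5-C9 at the transition state. What do the bond orders say? A word on definitions: the bond orders are of Wiberg's kind, in the IAO basis and the charges are IAO charges, at B3LYP-D3(BJ)/def2-SVP on the data set's geometries. On how much each bond has changed: C9-C8 has made 41% of its change in bond order at the transition state, and C5-C9 has made 59% of its change in bond order. The calculation also gives a bond order of 1.44 for C5-C7 and a bond order of 1.28 for C7-C8. Over the two bonds that form and break, on average the two forming and breaking bonds stand at 50% of their change in bond order.

How high is the saddle point? For that you need a convention: energies are given in electronic energy at B3LYP-D3/TZVP in the gas phase, unless something else is named, and a barrier is counted from the reactant as the data set optimised it on its own. The RGD1 data set reports no path followed from this saddle point at a DFT level; it assigned the saddle point to this reaction with a trained classifier; the energies, at B3LYP-D3/TZVP, are the set's own, and the bond orders and charges are ours, at B3LYP-D3(BJ)/def2-SVP on the set's geometries. The calculation gives a barrier of 71.3 kcal/mol in electronic energy at B3LYP-D3/TZVP in the gas phase (above the reactant as the data set optimised it on its own). Between the two sides it gives a reaction energy in electronic energy at B3LYP-D3/TZVP in the gas phase (between the molecules of the two sides, each as the data set optimised it on its own) that comes to 3.8 kcal/mol. For the way back there is a 67.5 kcal/mol reverse barrier in electronic energy at B3LYP-D3/TZVP in the gas phase (above the product as the data set optimised it on its own).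

Now take the items one by one. On the forming bond: the blind forecast of 2.20 Å for C9-C8 at the transition state came out 0.11 Å too long, which counts as a hit. On the breaking bond: the forecast of 2.05 Å for C5-C9 came out 0.05 Å too long, which counts as a hit. On the position of the saddle point: the blind forecast that the transition state would be central holds: the saddle point is central. On the height: the blind forecast of 45.0 kcal/mol for the barrier in electronic energy at B3LYP-D3/TZVP in the gas phase (above the reactant as the data set optimised it on its own) came out 26.3 kcal/mol too low.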